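`Br[C:6]([CH:3]=[CH2:8])=[CH2:5].COC(=O)[CH:1]=[O:2]>>COC(=O)[C@@H:1]1[CH2:5][C:6](Br)=[CH:3][CH2:8][O:2]1`

`Br[C:6]([CH:3]=[CH2:8])=[CH2:5].C1CC1[CH:1]=[O:2]>>Br[C:6]1=[CH:3][CH2:8][O:2][C@@H:1](C2CC2)[CH2:5]1`

Taken from left to right as drawn, the one reaction is a hetero-Diels-Alder reaction of a diene with a heterodienophile and so is the other.

Both reactions have the same diene on the left-hand side: a chain of four carbons, C5, C6, C3 and C8, with double bonds C5-C6 and C3-C8 and a bromine atom on C6. Its partner in each case is an aldehyde with the carbonyl double bond C1-O2. The right-hand side of each reaction is a single molecule with a ring of six atoms, in the sequence O2, C1, C5, C6, C3, C8. In both reactions, the right-hand side has two new bonds, C5-C1 and C8-O2. No link between two atoms is lost: C1-O2, C5-C6 and C3-C8 each drops to a single bond, and C6-C3 rises to a double bond. The one group that differs sits on C1, an atom whose bonds change: a methoxycarbonyl group in the methoxycarbonyl member, a cyclopropyl group in the cyclopropyl member. On the left-hand side this group is attached to the carbonyl carbon; on the right-hand side it is attached to a ring carbon bonded to O2 and C5.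

Reaction energies are ranked with their signs, the more negative being the lower, and not ranked at 1.0 kcal/mol or less apart; the structures of reactants and products were optimised once, in the gas phase, and both media use them; one definition serves both members: right-hand side less left-hand side, taken between the separate, relaxed molecules of the two sides; only the medium changes; the reaction energies stay electronic and at B3LYP-D3(BJ)/def2-SVP. Taken in the gas phase, the reaction energy is -34.0 kcal/mol in the methoxycarbonyl member's case and -25.5 kcal/mol in the cyclopropyl member's: a difference of 8.5 kcal/mol, and the methoxycarbonyl member lies lower. In a conductor-like polarizable continuum model of toluene, -32.9 kcal/mol is computed as the reaction energy of the methoxycarbonyl member, -23.9 kcal/mol as that of the cyclopropyl member; the difference comes to 9.0 kcal/mol, and the lower value belongs to the methoxycarbonyl member. The difference, the cyclopropyl member's reaction energy less the methoxycarbonyl member's, is itself a reaction energy: that of a formal exchange, the cyclopropyl member's reaction run forwards and the methoxycarbonyl member's run backwards. The methoxycarbonyl member's reaction energy shifts by +1.1 kcal/mol between the gas phase and the conductor-like model of toluene; the cyclopropyl member's shifts by +1.6 kcal/mol: the difference goes from +8.5 kcal/mol to +9.0 kcal/mol, a change of 0.5 kcal/mol. For 479 pairs from 470 reactions of the class, 0.3 kcal/mol is the median size of a difference's change, 1.1 kcal/mol that of a reaction energy's shift; in eight pairs out of ten the change is 0.7 kcal/mol or less; of 337 pairs with a lower member in the gas phase, that member is still the lower in the conductor-like model of toluene in 324, the other one in none, and the call is too close in 13; this pair was itself counted. In the case of one more pair from this class, the difference in the gas phase is kept as the estimate in the conductor-like model of toluene, with 0.7 kcal/mol either way covering eight cases out of ten; in 324 of the 337 ranked pairs the lower member stays the same; single reaction energies are shifted at least twice as much, 1.1 kcal/mol against 0.3 kcal/mol in the median; what is measured is the change of medium, not the error of the continuum model. Carried over unchanged, this pair's difference would be off by 0.5 kcal/mol, within the 0.7 kcal/mol allowed; in the gas phase as in the conductor-like model of toluene, the lower reaction energy belongs to the methoxycarbonyl member.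

How often such an estimate holds was counted on some computed cases of the class; for further cases it may hold less often.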